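Which bonds have to change in `COC[SiH2:5][CH2:1][C:3]#[N:6]>>COC[SiH2:5][N:6]=[C:3]=[CH2:1]`? Si5-N6 forms and Si5-C1 breaks. Read the two structures with care and two more bonds need attention. C1-C3 rises to a double bond. C3-N6, drawn triple in the reactant, is drawn double in the product. Silicon starts on C1, which also carries the cyano group, and it arrives on the nitrogen of that group, while the methoxymethyl group stays on Si5 throughout.

As drawn, from left to right, this step is a 1,3 shift of silicon from carbon to nitrogen in alpha-silyl nitriles.

What has to be known about the geometry? The saddle point and the minima on both sides were optimised at B3LYP-D3(BJ)/def2-SVP, and every other level here is a single point on those geometries. A barrier quoted by itself raises a question at once: at which level? So what does each of the other levels do to this barrier, and what does the barrier come to at each of them? Energies are given in electronic energy at B3LYP-D3(BJ)/def2-SVP in the gas phase and a barrier is counted from the reactant at its lowest located minimum, unless something else is named.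

Start with the dispersion term inside the geometry's own level: what is it worth at this saddle point? At B3LYP-D3(BJ)/def2-SVP, in electronic energy, the D3(BJ) dispersion term moves the barrier, counted from the reactant at its lowest located minimum, by 0.4 kcal/mol: the two values count as about the same. What happens at ωB97X-D/def2-SVP? From B3LYP-D3(BJ)/def2-SVP to ωB97X-D/def2-SVP//B3LYP-D3(BJ)/def2-SVP the barrier, counted from the reactant at its lowest located minimum, rises by 2.4 kcal/mol; both barriers are in electronic energy in the gas phase. And with the same method on another basis set, ωB97X-D/6-311+G(d,p)? From B3LYP-D3(BJ)/def2-SVP to ωB97X-D/6-311+G(d,p)//B3LYP-D3(BJ)/def2-SVP the barrier, counted from the reactant at its lowest located minimum, rises by 2.1 kcal/mol; both barriers are in electronic energy in the gas phase. One level remains to be tested, M06-2X/6-311+G(d,p), with that basis set and another method. From B3LYP-D3(BJ)/def2-SVP to M06-2X/6-311+G(d,p)//B3LYP-D3(BJ)/def2-SVP the barrier, counted from the reactant at its lowest located minimum, moves by 0.5 kcal/mol: the two values count as about the same; both barriers are in electronic energy in the gas phase.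

A shift is only a difference, and a sceptic wants the values themselves. The step faces a barrier that comes to 56.1 kcal/mol in electronic energy above the reactant at its lowest located minimum at B3LYP-D3(BJ)/def2-SVP in the gas phase. With the dispersion term switched off, the calculation has a barrier that comes to 56.5 kcal/mol in electronic energy above the reactant at its lowest located minimum at B3LYP/def2-SVP//B3LYP-D3(BJ)/def2-SVP in the gas phase. In the same order of levels, next comes a barrier that comes to 58.5 kcal/mol in electronic energy above the reactant at its lowest located minimum at ωB97X-D/def2-SVP//B3LYP-D3(BJ)/def2-SVP in the gas phase. After it stands a barrier that comes to 58.2 kcal/mol in electronic energy above the reactant at its lowest located minimum at ωB97X-D/6-311+G(d,p)//B3LYP-D3(BJ)/def2-SVP in the gas phase. The last of the five is a barrier that comes to 55.6 kcal/mol in electronic energy above the reactant at its lowest located minimum at M06-2X/6-311+G(d,p)//B3LYP-D3(BJ)/def2-SVP in the gas phase.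

The other end of the path needs the same check: what energy separates `COC[SiH2]CC#N` from `C=C=N[SiH2]COC`, level by level? The geometry's own level brings a 10.0 kcal/mol reaction energy in electronic energy between the reactant and the product, each at its lowest located minimum at B3LYP-D3(BJ)/def2-SVP in the gas phase. With the dispersion term switched off, the figure is an 8.6 kcal/mol reaction energy in electronic energy between the reactant and the product, each at its lowest located minimum at B3LYP/def2-SVP//B3LYP-D3(BJ)/def2-SVP in the gas phase. Then comes a 12.6 kcal/mol reaction energy in electronic energy between the reactant and the product, each at its lowest located minimum at ωB97X-D/def2-SVP//B3LYP-D3(BJ)/def2-SVP in the gas phase. The next value is a 13.3 kcal/mol reaction energy in electronic energy between the reactant and the product, each at its lowest located minimum at ωB97X-D/6-311+G(d,p)//B3LYP-D3(BJ)/def2-SVP in the gas phase. The closing value is a 12.9 kcal/mol reaction energy in electronic energy between the reactant and the product, each at its lowest located minimum at M06-2X/6-311+G(d,p)//B3LYP-D3(BJ)/def2-SVP in the gas phase.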